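Start with what the drawing puts around the reacting atoms: `c1cc[c:6]([O:8][C:4](C2CCC2)=[S:5])cc1>>c1cc[c:6]([S:5][C:4](C2CCC2)=[O:8])cc1`. On the left, C4 carries a cyclobutyl group, a four-membered carbon ring attached through a ring carbon that bears one hydrogen. C4 is also joined to O8 by a single bond and to S5 by a double bond, and S5 is terminal, bonded to C4 alone. What sits on the other side of O8? You find C6, a carbon of a phenyl ring whose five remaining ring carbons each carry hydrogen. The step drawn here, read from left to right, is a 1,3 shift of an aryl group from oxygen to sulfur in O-aryl thiono compounds. Which bonds change, then? C6-O8 breaks and C6-S5 forms. O8-C4 rises to a double bond, and C4-S5 drops to a single bond. What is new on the right? S5 now links C4 to the phenyl ring, and O8 is the terminal atom, bonded to C4 alone. The geometries come from B3LYP-D3(BJ)/def2-SVP; the barriers, electronic energies in the gas phase, count from the reactant at its lowest located minimum. This step's barrier reads 47.1 kcal/mol at M06-2X/def2-TZVP and 44.6 kcal/mol at ωB97M-V/def2-TZVP, a move by -2.5 kcal/mol. Computed alike, 253 steps of its class show a median move of -2.6 kcal/mol; eight of ten of those steps lie between -2.8 kcal/mol and -2.4 kcal/mol: this step lies inside that span. Take the barrier at M06-2X/def2-TZVP of a next step computed alike and add the median of its class; the barrier at ωB97M-V/def2-TZVP should lie within 0.2 kcal/mol of that: of the steps counted, eight of ten or more bear that out. By themselves this step's two barriers differ by 2.5 kcal/mol; the sum with the median is 44.5 kcal/mol, 0.1 kcal/mol the distance left: within the allowance. This step is itself among the 253 steps counted.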